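The question: how high is the barrier of the step `CCC[NH:2]C.[O:5]=[N:9][NH2:1]>>CCC[N:2](C)[N:9]([OH:5])[NH2:1]`, and how far does that number differ from one level of theory to the next?

N2 carries a methyl group, a propyl chain and H2. N9 carries O5 through a double bond and also the amino nitrogen N1. Two molecules become one here. N9-N2 forms, joining the two nitrogens, and N2-H2 breaks as H2 moves to oxygen, where O5-H2 forms. N9-O5 drops to a single bond. In the product, N9 therefore bears the amine nitrogen N2, a hydroxyl group and the amino group. At the saddle point, N2, H2, O5 and N9 form a ring of four atoms, and N1 stands outside it.

The saddle point and the minima on both sides were optimised at B3LYP-D3(BJ)/def2-SVP in gas phase, and every other level is a single point on those geometries. What barrier does each level give for this one saddle point, and what is the shift against the geometry's own level?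

What follows is electronic energy at B3LYP-D3(BJ)/def2-SVP in the gas phase wherever nothing else is named, with each barrier counted from the separated molecules. The answer starts from a barrier in electronic energy above the separated molecules at B3LYP-D3(BJ)/def2-SVP in the gas phase that comes to 42.5 kcal/mol.

Next in the order of names comes B3LYP/def2-SVP, with the same basis set. The single point on the same structures yields a barrier in electronic energy above the separated molecules at B3LYP/def2-SVP//B3LYP-D3(BJ)/def2-SVP in the gas phase that comes to 47.3 kcal/mol. Set against the starting value, going from B3LYP-D3(BJ)/def2-SVP to B3LYP/def2-SVP//B3LYP-D3(BJ)/def2-SVP, in electronic energy in the gas phase, raises the barrier, counted from the separated molecules, by 4.8 kcal/mol.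

One level remains, with another functional and another basis set. Its single point yields a barrier in electronic energy above the separated molecules at ωB97M-V/def2-TZVP//B3LYP-D3(BJ)/def2-SVP in the gas phase that comes to 51.0 kcal/mol. For this last pair of levels, going from B3LYP-D3(BJ)/def2-SVP to ωB97M-V/def2-TZVP//B3LYP-D3(BJ)/def2-SVP, in electronic energy in the gas phase, raises the barrier, counted from the separated molecules, by 8.5 kcal/mol.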